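`c1ccc([N+:5](=[CH2:4])[O-:7])cc1.N#CC[CH:6]=[CH2:8]`

Two new bonds have to be made here, C4-C6 and O7-C8. On the way, C4-N5 drops to a single bond and C6-C8 drops to a single bond. No bond is drawn as broken outright. I read this the way I read any cycloaddition of a nitrone to an alkene: find the two ends of each partner, join them, and see what ring comes out.

In all five members the alkene is `[CH2:8]=[CH:6]CC#N`. C8 is its bare methylene end, and C6 carries the side chain that finishes in the cyano group. On the nitrone, C4 is the methylene carbon, N5 holds the formal positive charge and O7 the formal negative charge. The phenyl member shows the whole change in one line: `c1ccc([N+:5](=[CH2:4])[O-:7])cc1.N#CC[CH:6]=[CH2:8]>>N#CC[C@H:6]1[CH2:4][N:5](c2ccccc2)[O:7][CH2:8]1`. Its product `N#CC[C@@H:6]1[CH2:8][O:7][N:5](c2ccccc2)[CH2:4]1` holds a five-membered ring with nitrogen and oxygen side by side. Walking round that ring, you pass C4, N5, O7, C8 and C6, and then you are back at C4. The other four members close the same ring from the same alkene.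

Only the group on N5 changes. That group stands on the atom between C4 and O7, and N5 takes part in neither of the two new bonds. For a chemist with a shelf of these nitrones, the practical matter is what swapping that group does.

The five sort into two groups as drawn. Two of them put a ring carbon straight onto N5: the phenyl member `[CH2:4]=[N+:5]([O-:7])c1ccccc1`, with a six-carbon ring, and the cyclopropyl member `[CH2:4]=[N+:5]([O-:7])C1CC1`, with a three-carbon ring. The other three put a methylene onto N5: the allyl member `C=CC[N+](=C)[O-]`, the ethyl member `C=[N+]([O-])CC` and the (methoxycarbonyl)methyl member `C=[N+]([O-])CC(=O)OC`. What stands behind that methylene differs. The allyl member has a carbon-carbon double bond there, the ethyl member a plain methyl, and the (methoxycarbonyl)methyl member the ester group.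

That leaves three open questions. How high is the climb for each of the five? Where do the new bonds stand at the saddle point? And does the barrier go along with anything else that can be read from the two ends of the reaction?

The climb comes up for reading now. From here on, energies are given in electronic energy at ωB97M-V/def2-TZVP//B3LYP-D3(BJ)/def2-SVP in the gas phase, unless something else is named, and a barrier is counted from the separated molecules. Each member's transition state is the exo one; the endo paths are not compared here. The calculation lines the five members up in rising order of the barrier in electronic energy above the separated molecules at ωB97M-V/def2-TZVP//B3LYP-D3(BJ)/def2-SVP in the gas phase: the phenyl member, 9.3 kcal/mol; the (methoxycarbonyl)methyl member, 11.5 kcal/mol, and the allyl member, 11.8 kcal/mol, about the same; the ethyl member, 13.1 kcal/mol, and the cyclopropyl member, 13.7 kcal/mol, about the same. Between them the five span a range of 4.4 kcal/mol between the lowest and the highest value of the barrier in electronic energy above the separated molecules at ωB97M-V/def2-TZVP//B3LYP-D3(BJ)/def2-SVP in the gas phase in the series.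

Next, the saddle points themselves. For how far each bond has come, bond orders are Wiberg bond orders in the IAO basis and charges are IAO charges, at B3LYP-D3(BJ)/def2-SVP. Start with the carbon-carbon bond under construction. The optimised structures sort the five in rising order of the length of C4-C6 at the transition state: the cyclopropyl member, 2.12 Å; the (methoxycarbonyl)methyl member, 2.18 Å, and the allyl member, 2.18 Å, and the ethyl member, 2.18 Å, and the phenyl member, 2.20 Å, about the same. The oxygen end is read member by member: the calculation has O7-C8 measuring 2.14 Å at the transition state of the phenyl member, O7-C8 measuring 2.10 Å at the transition state of the cyclopropyl member and O7-C8 measuring 2.10 Å at the transition state of the allyl member. Beside these stand O7-C8 measuring 2.09 Å at the transition state of the ethyl member and O7-C8 measuring 2.11 Å at the transition state of the (methoxycarbonyl)methyl member.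

Does one of the two new bonds run ahead of the other within a single member? For the two members with a ring carbon on N5, at the transition state of the phenyl member, C4-C6 and O7-C8 are about equally far along, and at the transition state of the cyclopropyl member, C4-C6 and O7-C8 are about equally far along.

Where on the path does each saddle point sit? The transition state of the cyclopropyl member is central. Of the remaining four, the transition state of the phenyl member is early, and the transition state of the (methoxycarbonyl)methyl member is early. The last two read the same way: the transition state of the allyl member is early, and the transition state of the ethyl member is early.

What about charge at the two ends of the nitrone? The optimised structures carry a charge of -0.19 e on C4 at the transition state of the phenyl member and a charge of -0.18 e on C4 at the transition state of the cyclopropyl member. At the oxygen end they hold a charge of -0.43 e on O7 at the transition state of the phenyl member and a charge of -0.42 e on O7 at the transition state of the cyclopropyl member.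

Now the reaction energies, the last thing to read off for each member. In rising order of the reaction energy in electronic energy between the separate, relaxed molecules of the two sides at ωB97M-V/def2-TZVP//B3LYP-D3(BJ)/def2-SVP in the gas phase: the phenyl member, -39.5 kcal/mol; the (methoxycarbonyl)methyl member, -36.6 kcal/mol; the allyl member, -34.7 kcal/mol, and the cyclopropyl member, -34.0 kcal/mol, and the ethyl member, -33.7 kcal/mol, about the same.

Does the reaction energy go along with the barrier here?

Among the five members, in every pair that differs in both, the lower barrier in electronic energy above the separated molecules at ωB97M-V/def2-TZVP//B3LYP-D3(BJ)/def2-SVP in the gas phase goes with the lower reaction energy between the separate, relaxed molecules of the two sides; in two further pairs the barrier differs though the reaction energy does not.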